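How high is the barrier when the imine `[H]/[N:9]=[CH:5]/C` hands its two hydrogens to the alkene `[CH2:6]=[C:2](O)O`, and does the number depend on the level of theory?

Let us begin with the bonds. C6-H5 and C2-H9 have to form, and H5-C5 and H9-N9 have to break. So H5 leaves C5 and lands on C6, the methylene end of the alkene, while H9 leaves N9 and lands on C2, the carbon that carries the two hydroxyl groups. In the same step C5-N9 becomes a triple bond and C2-C6 drops to a single bond. The products are `C[C:5]#[N:9]` and `[CH3:6][CH:2](O)O`. At the saddle point the reacting atoms form a ring of six atoms: C2, C6, H5, C5, N9 and H9.

The saddle point and the minima on both sides were optimised at B3LYP-D3(BJ)/def2-SVP in the gas phase. Two other levels enter as single points on those structures: one leaves out the dispersion term, and one changes both functional and basis set. That opens three questions. How high is the barrier at the level of the optimisation? What do the two other levels give for this saddle point? And how far apart do the numbers lie?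

For what follows, energies are given in electronic energy at B3LYP-D3(BJ)/def2-SVP in the gas phase, unless something else is named, and a barrier is counted from the separated molecules. The calculation gives a 39.6 kcal/mol barrier in electronic energy above the separated molecules at B3LYP-D3(BJ)/def2-SVP in the gas phase. The level that leaves out the dispersion term gives a 43.5 kcal/mol barrier in electronic energy above the separated molecules at B3LYP/def2-SVP//B3LYP-D3(BJ)/def2-SVP in the gas phase. The level with the other functional and basis set gives a 47.9 kcal/mol barrier in electronic energy above the separated molecules at M06-2X/def2-TZVP//B3LYP-D3(BJ)/def2-SVP in the gas phase.

Now the two sides of the reaction, taken at the same three levels. The level of the optimisation yields a reaction energy in electronic energy between the separate, relaxed molecules of the two sides at B3LYP-D3(BJ)/def2-SVP in the gas phase that comes to -16.3 kcal/mol. Next comes a reaction energy in electronic energy between the separate, relaxed molecules of the two sides at B3LYP/def2-SVP//B3LYP-D3(BJ)/def2-SVP in the gas phase that comes to -16.4 kcal/mol. The third level yields a reaction energy in electronic energy between the separate, relaxed molecules of the two sides at M06-2X/def2-TZVP//B3LYP-D3(BJ)/def2-SVP in the gas phase that comes to -20.2 kcal/mol.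

That leaves the distance between the barriers, counted against the level of the optimisation. For the dispersion term, at B3LYP-D3(BJ)/def2-SVP, in electronic energy, the D3(BJ) dispersion term lowers the barrier, counted from the separated molecules, by 3.8 kcal/mol. For the other functional and basis set, in electronic energy in the gas phase, the change from B3LYP-D3(BJ)/def2-SVP to M06-2X/def2-TZVP//B3LYP-D3(BJ)/def2-SVP raises the barrier, counted from the separated molecules, by 8.3 kcal/mol.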